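What can be read off `C[C:5](C)=[N+:1]=[N-:7].COC(=O)C[C:4](C)=[CH2:8]>>COC(=O)C[C@@:4]1(C)[N:7]=[N:1][C:5](C)(C)[CH2:8]1` before anything is computed? C5 carries two methyl groups and is bonded to N1, and N7 is the terminal nitrogen of that partner. On the other partner, C8 is a bare methylene end, while C4 carries a methyl group and a methylene that leads on to the ester group. C5-C8 and N7-C4 form, and a five-membered ring closes that holds a nitrogen-nitrogen double bond. The step drawn here, read from left to right, is a 1,3-dipolar cycloaddition of a diazo compound to an alkene.

What should the climb cost? The forecaster reasoned that the ester group sat one methylene away from C4 and would give the alkene no real activation. The forecaster judged that the two methyl groups on C5 would make the dipole more reactive. The forecaster thought that quaternary centres at C5 and C4 would add to the cost. A moderate frontier-orbital gap was expected, and the forecaster concluded that the barrier would lie above that of a diazo compound adding to an activated alkene. And what should the step release? The forecaster reasoned that two pi bonds would be traded for two sigma bonds. It expected a strongly downhill step ending in a reasonably stable azo linkage. It thought that the extra substitution would reduce the gain only slightly.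

Which energy is meant by a barrier at all? The setting, unless another is named: electronic energy, ωB97M-V/def2-TZVP//B3LYP-D3(BJ)/def2-SVP, the gas phase, with a barrier measured from the separated molecules. How high is the saddle point, then? The calculation gives a barrier of 11.6 kcal/mol at ωB97M-V/def2-TZVP//B3LYP-D3(BJ)/def2-SVP in the gas phase, in electronic energy, above the separated molecules. On that climb, the blind forecast of 22.0 kcal/mol for the barrier in electronic energy above the separated molecules at ωB97M-V/def2-TZVP//B3LYP-D3(BJ)/def2-SVP in the gas phase turned out 10.4 kcal/mol too high.

But are the separated molecules the right zero? The two partners also form a complex, and that zero yields a barrier of 17.9 kcal/mol at ωB97M-V/def2-TZVP//B3LYP-D3(BJ)/def2-SVP in the gas phase, in electronic energy, above the complex of the two partners. How far apart do the two zeros lie? Counted from the complex of the two partners the barrier in electronic energy at B3LYP-D3(BJ)/def2-SVP in the gas phase is 9.0 kcal/mol higher than counted from the separated molecules. Keep basis-set superposition in mind: with a double-zeta basis, partners that sit close use each other's basis functions, so the complex and the saddle point both come out a few kcal/mol too low relative to the separated molecules. That is one question about the zero; what of the method?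

Suppose the saddle point and the minima stay where they are and only the energy evaluation changes. Across the methods, the barrier in electronic energy above the separated molecules in the gas phase, always with the saddle point and the minima on both sides as optimised at B3LYP-D3(BJ)/def2-SVP, comes to 7.3 kcal/mol at B3LYP-D3(BJ)/def2-SVP, 17.0 kcal/mol at B3LYP/6-31G(d), 10.4 kcal/mol at M06-2X/6-311+G(d,p), 14.5 kcal/mol at ωB97X-D/def2-TZVP and 11.6 kcal/mol at ωB97M-V/def2-TZVP. What does each shift come to? With B3LYP-D3(BJ)/def2-SVP as the reference, B3LYP/6-31G(d)//B3LYP-D3(BJ)/def2-SVP gives a barrier, counted from the separated molecules, that is 9.7 kcal/mol higher, in electronic energy in the gas phase. Next, with B3LYP-D3(BJ)/def2-SVP as the reference, M06-2X/6-311+G(d,p)//B3LYP-D3(BJ)/def2-SVP gives a barrier, counted from the separated molecules, that is 3.1 kcal/mol higher, in electronic energy in the gas phase. Then, with B3LYP-D3(BJ)/def2-SVP as the reference, ωB97X-D/def2-TZVP//B3LYP-D3(BJ)/def2-SVP gives a barrier, counted from the separated molecules, that is 7.2 kcal/mol higher, in electronic energy in the gas phase.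

Where does the step lead? The path ends with a -36.3 kcal/mol reaction energy at ωB97M-V/def2-TZVP//B3LYP-D3(BJ)/def2-SVP in the gas phase, in electronic energy, between the minima at the two ends of the path. The geometry's own method gives a -26.6 kcal/mol reaction energy at B3LYP-D3(BJ)/def2-SVP in the gas phase, in electronic energy, between the minima at the two ends of the path. The separated molecules yield a -45.1 kcal/mol reaction energy at ωB97M-V/def2-TZVP//B3LYP-D3(BJ)/def2-SVP in the gas phase, in electronic energy, between the separate, relaxed molecules of the two sides. The blind forecast of -38.0 kcal/mol for the reaction energy in electronic energy between the separate, relaxed molecules of the two sides at ωB97M-V/def2-TZVP//B3LYP-D3(BJ)/def2-SVP in the gas phase turned out 7.1 kcal/mol too high.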